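A: Start with the groups in `COC[C:3]1=[N:6][C@H:4](C)[CH2:7]1>>COC[C:3](/[N:6]=[CH:4]/C)=[CH2:7]`. On the left, C3 bears a methoxymethyl group and is doubly bonded to N6, C4 bears a methyl group and one hydrogen, and C7 is a methylene with two hydrogens.

B: How are those atoms linked?

A: They close a four-membered ring: C3 to N6, N6 to C4, C4 to C7, and C7 back to C3. The double bond between C3 and N6 is the one double bond in the ring.

B: What does the right-hand side demand?

A: An open chain of the same atoms in the sequence C7, C3, N6, C4. C7-C4 breaks, and that bond stands across the ring from the double bond between C3 and N6. Nothing joins and nothing leaves, so the step is the isomerisation of one molecule.

B: Which other bonds change as drawn?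

A: Three of them. C7-C3 rises to a double bond, N6-C4 rises to a double bond, and C3-N6 drops to a single bond.

B: How many curved arrows does that take?

A: Two. One pair passes from C7-C4 into C7-C3, and one pair passes from the double bond between C3 and N6 into N6-C4.

B: Where do the groups end up?

A: C3 keeps the methoxymethyl group and now bears C7 as a terminal methylene. C4 keeps its methyl group and its hydrogen. The single bond C3-N6 stands between the two double bonds.

B: Does the methoxymethyl group take part in any of this?

A: It is attached at C3, and none of its own bonds changes. Its oxygen stands two bonds from C3.

B: And the stereocentre?

A: C4 is a stereocentre on the left and a doubly bonded carbon with three neighbours on the right, so the stereocentre is gone.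

B: What energy does the calculation attach to this opening?

A: No structure was relaxed in a solvent: each number there rests on single points at the gas-phase geometries and is set against the gas phase; energies are electronic, at B3LYP-D3(BJ)/def2-SVP, the barrier counted from the minimum at the reactant end of the path; 0.5 kcal/mol or less counts as about the same. For this ring opening the calculation gives a barrier of 31.6 kcal/mol in the gas phase.

B: In acetonitrile the conductor-like model raises the barrier by 0.1 kcal/mol and SMD raises it by 0.8 kcal/mol: the first counts as about the same as in the gas phase.

A: In toluene the conductor-like model leaves the barrier unchanged to the tenth of a kcal/mol and SMD raises it by 0.6 kcal/mol: the first counts as about the same as in the gas phase.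

B: Acetonitrile and toluene leave the barrier about where the other does, 0.1 kcal/mol apart, both in the conductor-like model.

A: Charges are IAO charges.

B: The labelled atoms are C3, N6, C4 and C7, the ring atoms of the reactant as drawn: C7-C4 breaks, C7-C3 and N6-C4 rise to double bonds, and C3-N6 drops to a single bond.

A: Signs aside, the labelled atoms bear 0.11 e more charge at the transition state than at the reactant end of the path.

B: Take 100 steps computed alike whose labelled atoms bear over 0.10 e more charge, signs aside, at the transition state: acetonitrile in the conductor-like model lowers the barrier in 64 of them, leaves it about the same in 21 and raises it in 15; this step is among the 21 with about the same barrier; in SMD acetonitrile raises this step's barrier.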